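`C[C:5]([O:1][C@H:4](C(F)F)[CH:2]=[CH2:9])=[CH2:3]>>C[C:5](=[O:1])[CH2:3][CH2:9]/[CH:2]=[CH:4]\C(F)F`

`CC(C)(C)[C@H:4]([CH:2]=[CH2:9])[O:1][C:5](C)=[CH2:3]>>CC(C)(C)/[CH:4]=[CH:2]\[CH2:9][CH2:3][C:5](C)=[O:1]`

The pair shown is made of two reactions of a single class: from left to right as drawn, a Claisen-type [3,3]-sigmatropic rearrangement of an allyl vinyl or allyl aryl ether, sulfide or amine each time.

The single change between the two structures is the group on C4: difluoromethyl in the difluoromethyl member, tert-butyl in the tert-butyl member. On the left-hand side of each reaction stands an open-chain ether in which O1 joins C4 to C5. C4 also carries C2, which is double-bonded to the methylene end C9; C5 carries a methyl group and is double-bonded to the methylene end C3. On the right-hand side stands an open-chain ketone with a carbon-carbon double bond in its chain, the atoms in the order C5, C3, C9, C2, C4. For both members the right-hand side has the new bond C3-C9, and O1-C4 is gone. C5-O1 rises to a double bond, as does C4-C2; C3-C5 drops to a single bond, as does C2-C9. On the left-hand side the changed group sits on C4, one end of the O1-C4 bond that breaks. On the right-hand side it sits on C4 as an end of the C4-C2 double bond. From the new C3-C9 bond it stands further off, with C2 between C4 and C9.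

Reactants and products keep the structures optimised at B3LYP-D3(BJ)/def2-SVP, at whichever level their energy is computed; what is compared throughout is the electronic reaction energy in the gas phase; lower means more negative or less positive, and a lower member is named only where the two differ by more than 1.0 kcal/mol; a reaction energy is, for both members, the difference between the reactant and the product, each at its lowest located minimum, left-hand side subtracted from right-hand side.

For the reaction energy at M06-2X/def2-TZVP the calculation returns -18.5 kcal/mol for the difluoromethyl member and -13.5 kcal/mol for the tert-butyl member; the two differ by 5.0 kcal/mol, with the difluoromethyl member the lower.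

At ωB97M-V/def2-TZVP the difluoromethyl member shows a reaction energy of -20.7 kcal/mol, the tert-butyl member one of -15.6 kcal/mol: a difference of 5.1 kcal/mol, and the difluoromethyl member lies lower.

Subtracting the difluoromethyl member's reaction energy from the tert-butyl member's gives the energy of a formal exchange: the tert-butyl member's reaction forwards, the difluoromethyl member's backwards.

The difluoromethyl member's reaction energy shifts by -2.2 kcal/mol between M06-2X/def2-TZVP and ωB97M-V/def2-TZVP; the tert-butyl member's shifts by -2.1 kcal/mol; the difference was +5.0 kcal/mol and becomes +5.1 kcal/mol: a change of 0.1 kcal/mol.

From 1,490 reactions of this class 1,459 pairs were formed and counted: by size, reaction energies shift by 2.6 kcal/mol in the median and differences change by 0.3 kcal/mol; eight in ten differences change by no more than 0.5 kcal/mol; for the 1,037 pairs that can be ranked at M06-2X/def2-TZVP, the ranking at ωB97M-V/def2-TZVP is the same in 982, reversed in none and too close to call in 55; that count includes this pair.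

For a pair of the class that was not counted, estimate the difference at ωB97M-V/def2-TZVP by the one at M06-2X/def2-TZVP; eight times out of ten the two lie within 0.5 kcal/mol; the lower member stays the lower in 982 of 1,037 pairs that can be ranked; for a single reaction energy the median shift is 2.6 kcal/mol, two times the difference's 0.3 kcal/mol or more; whether either level is right in itself, these counts do not say.

This pair's own difference changes by 0.1 kcal/mol between the two settings, within the rule's 0.5 kcal/mol; the difluoromethyl member stays the lower member, at M06-2X/def2-TZVP and at ωB97M-V/def2-TZVP.

How often such an estimate holds was counted on some computed cases of the class; for further cases it may hold less often.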